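The forecaster's first thought on seeing `C[N-:1][N+:4]#[C:6]C(F)(F)F.CC[CH:9]=[C:3](C)C>>CC[C@H:9]1[C:6](C(F)(F)F)=[N:4][N:1](C)[C:3]1(C)C` was of the trifluoromethyl group on C6, which should pull electron density away from that carbon and make it the electron-accepting end of the dipole. The step drawn here, read from left to right, is a 1,3-dipolar cycloaddition of a nitrile imine to an alkene. Partner A is `C[N-:1][N+:4]#[C:6]C(F)(F)F`, which bears N1, N4 and C6, and partner B is `CC[CH:9]=[C:3](C)C`, which bears C3 and C9. As drawn, C6-C9 and N1-C3 are the two new bonds, C9-C3 drops to a single bond, C6-N4 drops from a triple to a double bond, and the product carries a five-membered ring made of N1, N4, C6, C9 and C3. N1 keeps its methyl group, C3 carries two methyl groups, and C9 carries an ethyl group and a hydrogen.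

The alkene, with its three alkyl groups, was thought to be a good donor of electrons. The forecaster reasoned that C9 should be its most nucleophilic carbon, since positive charge building up at C3 would be eased by the two methyl groups there. The forecaster expected the main frontier interaction to run between C9 and C6, with a fairly tight C6-C9 contact at the transition state. It reasoned that the methyl groups on C3 and N1 would hold N1-C3 back, leaving that contact long. The forecaster argued that turning two pi bonds into two sigma bonds within a new ring should release a lot of energy. It concluded that the transition state should be early, with both forming bonds still long against their final lengths. For the barrier, the forecaster pictured two opposing pulls: the electronic match should lower it, and the substitution on the alkene should raise it.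

Now to the calculation. From here on, energies are given in enthalpy at ωB97M-V/def2-TZVP//B3LYP-D3(BJ)/def2-SVP in the gas phase and a barrier is counted from the separated molecules, unless something else is named. The first figure a synthetic chemist looks for is the climb, and this step has a 7.7 kcal/mol barrier in enthalpy above the separated molecules at ωB97M-V/def2-TZVP//B3LYP-D3(BJ)/def2-SVP in the gas phase. The blind forecast of 12.0 kcal/mol for the barrier in enthalpy above the separated molecules at ωB97M-V/def2-TZVP//B3LYP-D3(BJ)/def2-SVP in the gas phase came out 4.3 kcal/mol too high. The far end of the step comes with a -71.4 kcal/mol reaction energy in enthalpy between the separate, relaxed molecules of the two sides at ωB97M-V/def2-TZVP//B3LYP-D3(BJ)/def2-SVP in the gas phase. The path has a single stage.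

Bending the two partners into shape has its price: the electronic distortion energy of partner A at B3LYP-D3(BJ)/def2-SVP in the gas phase, 11.4 kcal/mol, is larger than that of partner B, 4.8 kcal/mol. Against that price stands an electronic interaction energy of -14.2 kcal/mol between the two distorted partners at the transition state at B3LYP-D3(BJ)/def2-SVP in the gas phase.

Next come the two new bonds. The optimised structure has C6-C9 at 2.35 Å at the transition state. The forecast of 2.15 Å for C6-C9 came out 0.20 Å too short. The second new bond stands with N1-C3 at 2.53 Å. The forecast of 2.50 Å for N1-C3 came out 0.03 Å too short, which counts as a hit. In the finished ring the computed values are C6-C9 at 1.52 Å at the product end of the path and N1-C3 at 1.49 Å.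

How far have the bonds come on the way there? Charges are IAO charges and bond orders are Wiberg bond orders in the IAO basis, at B3LYP-D3(BJ)/def2-SVP. The forming pair shows a C6-C9 bond order of 0.23 at the transition state and an N1-C3 bond order of 0.16. The bonds of the two partners show a C6-N4 bond order of 1.98, a C9-C3 bond order of 1.63 and an N1-N4 bond order of 1.53. C6-C9 stands at 24% of its change in bond order, and N1-C3 stands at 17% of its change in bond order. On average the two forming bonds stand at 20% of their change in bond order, and the same structure has a synchronicity of 0.83 at the transition state. The blind forecast that the transition state would be early holds: this is an early transition state.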